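The bonds to be made and broken can be read off the labels in `c1cc(C[CH:6]=[O+:2][BH3-:4])co1>>c1cc(C[CH2:6][O:2][BH2:4])co1`: H4-C6 has to form and B4-H4 has to break. As drawn, from left to right, this step is a hydride shift from boron to carbon in the Lewis adduct of a borane and a carbonyl compound.

The species on the left is a single molecule that holds both reacting ends. C6 is an aldehyde carbon: it carries one hydrogen of its own, is double-bonded to O2, and holds a methylene group on its third side. That methylene group joins it to a five-membered ring of four carbons and one oxygen, a furan, at a ring carbon that has no bond to the ring oxygen. O2 has a single bond to B4 and is drawn with a formal positive charge. B4 is drawn with a formal negative charge and carries three hydrogens, H4 among them. As drawn, these three hydrogens are alike, and H4 is simply the name for the one that moves. B4 and C6 have no bond to each other; both are bonded to O2, which stands between them. So H4 has to pass from boron to carbon across a chain of three atoms. C6-O2 drops to a single bond in the same step. None of the ring bonds changes. New in the product is the H4-C6 bond: C6 now bears two hydrogens, and a chain of two carbons links the ring to O2. The formal charges on O2 and B4 are gone, and B4 bears two hydrogens beside O2.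

Gas phase, electronic energies, barriers from the reactant at its lowest located minimum; the geometries come from B3LYP-D3(BJ)/def2-SVP. This step's barrier reads 15.8 kcal/mol at B3LYP-D3(BJ)/def2-SVP and 14.9 kcal/mol at B3LYP-D3(BJ)/def2-TZVP, a move by -0.9 kcal/mol. Among the 151 steps of its class computed alike the median move is -0.8 kcal/mol; between -1.3 kcal/mol and -0.3 kcal/mol lie eight of ten: this step lies inside that span. A next step of this class computed alike: its barrier at B3LYP-D3(BJ)/def2-SVP plus the class's median, give or take 0.5 kcal/mol, is what to expect at B3LYP-D3(BJ)/def2-TZVP: it held in eight of ten or more of these steps. For this step the sum is 15.0 kcal/mol and the barrier at B3LYP-D3(BJ)/def2-TZVP 14.9 kcal/mol: 0.1 kcal/mol apart, within the allowance; without the median added the miss is 0.9 kcal/mol; this step is one of the 151 steps counted.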